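A: What happens to the atoms in this step, and how far is its reaction energy corrected?

B: Begin with the ring of atoms in which the bonds change, as the reaction draws it: `[CH2:9]=[S+:4][O-:2].O=[N+]([O-])c1ccc([C:3]#[CH:1])cc1>>O=[N+]([O-])c1ccc([C:3]2=[CH:1][O:2][S:4][CH2:9]2)cc1`. As drawn, from left to right, this step is a 1,3-dipolar cycloaddition of a sulfine (a thiocarbonyl oxide) to an alkyne. That ring has five members: C9, S4 and O2 come from the sulfine, and C3 and C1 come from the alkyne. The left side holds two molecules. In the sulfine, a chain of three heavy atoms, the methylene carbon C9 is doubly bonded to S4, and S4 is singly bonded to O2. S4 carries a formal positive charge and O2 a formal negative one. In the alkyne, a triple bond joins C3 and C1. C1 carries one hydrogen, and C3 carries a para-nitrophenyl group. The right side holds one molecule, a five-membered ring bearing that aryl group. Two bonds are new there, each joining an end of the sulfine to an end of the alkyne: C9-C3 forms between the methylene carbon and the aryl-bearing carbon, and O2-C1 forms between the oxygen and the carbon that holds the hydrogen. No pair of bonded atoms is parted on the product side. C9-S4 drops to a single bond. C3-C1, drawn triple in the alkyne, is drawn double in the ring. S4 and O2 carry no formal charge in the product.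

A single level serves throughout, B3LYP-D3(BJ)/def2-SVP in the gas phase, for geometries and harmonic frequencies too; each reaction energy is the difference between the separate, relaxed molecules of the two sides: what the product side has, less what the reactant side has; the class is one in which two molecules become one. For this step the calculation gives a reaction energy of -66.7 kcal/mol in electronic energy and of -61.7 kcal/mol with zero-point energy: its correction is +5.0 kcal/mol. Joining two molecules into one turns part of their free motion into vibrations; each vibration holds zero-point energy even at absolute zero, and the product side carries more of that energy. Over 22,029 computed steps of every class in which two molecules become one (up to 28 non-hydrogen atoms), the corrections have their median at +4.5 kcal/mol; +3.4 kcal/mol to +5.6 kcal/mol holds four in five; where no class is known, add 4.5 kcal/mol to the electronic reaction energy and keep a margin of 1.1 kcal/mol. That margin comes from the classes counted, most of them cycloadditions, and holds less often outside them. Counting this class alone, 679 steps give a median correction of +4.3 kcal/mol, four in five between +3.8 kcal/mol and +4.8 kcal/mol; this step's own correction lies over that range. To estimate the reaction energy with zero-point energy of a further step of this class, add 4.3 kcal/mol to its electronic reaction energy and allow 0.5 kcal/mol, as far as that range reaches from the median; neither margin says how accurate a reaction energy is at this level: each measures the spread of the correction. This step by the coarser rule: -62.2 kcal/mol, against -61.7 kcal/mol from the calculation, a gap of 0.5 kcal/mol, inside that rule's margin of 1.1 kcal/mol. Worked with the class's median, -66.7 kcal/mol plus 4.3 kcal/mol comes to -62.4 kcal/mol, 0.7 kcal/mol from the computed -61.7 kcal/mol, outside the class's margin of 0.5 kcal/mol; the nearer estimate is the coarser one. The def2-SVP basis is too small for the bonds of oxidised sulfur. On the same geometries the more reliable ωB97M-V/def2-TZVP gives this step an electronic reaction energy of -52.2 kcal/mol.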